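How far does the barrier of this triazine and alkyne step shift between two kinds of calculation, and what do I allow for on the next step of its class?

Begin with what the drawing shows at the reacting atoms. In the reaction `FC(F)[c:7]1nc[cH:9][n:6][n:5]1.O=[N+]([O-])c1cccc([C:4]#[CH:3])c1>>O=[N+]([O-])c1cccc(-[c:4]2[c:7](C(F)F)nc[cH:9][cH:3]2)c1.[N:6]#[N:5]`, the triazine `FC(F)[c:7]1nc[cH:9][n:6][n:5]1` carries a difluoromethyl group on C7 and a hydrogen on C9, and the alkyne `[CH:3]#[C:4]c1cccc([N+](=O)[O-])c1` carries a substituted phenyl ring on C4 and a hydrogen on C3.

The step drawn here, read from left to right, is a Diels-Alder reaction of a triazine or pyridazine with an alkyne in which dinitrogen leaves in the same kinetic step.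

From the saddle point the path followed at this level leads down to the aromatic ring and dinitrogen and passes the bicyclic adduct's geometry without stopping at a minimum.

Now look at each molecule in turn. The triazine is a six-membered ring that runs from C7 through N5, N6 and C9, then through a carbon bearing hydrogen and the third ring nitrogen, and so back to C7. C7 and C9 are linked through N5 and N6 on one side and through the other two ring atoms on the other. In the alkyne, a triple bond joins C4 and C3, and the phenyl ring on C4 has a nitro group meta to that attachment.

Four bonds change as drawn. C7-C4 forms and C9-C3 forms, and these are two new carbon-carbon bonds. C7-N5 breaks and N6-C9 breaks, and N5 and N6 leave as `N#N`. What remains is `O=[N+]([O-])c1cccc(-[c:4]2[cH:3][cH:9]cn[c:7]2C(F)F)c1`, with a new pyridine ring that holds C4-C3 as a ring bond. In that ring, C4 bears the nitrophenyl group, C7 bears the difluoromethyl group and stands next to the ring nitrogen, and C9 and C3 each bear a hydrogen.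

Counted from the separated molecules: electronic energies, gas phase, geometries from B3LYP-D3(BJ)/def2-SVP throughout.

+5.5 kcal/mol: by so much this step's barrier moves from B3LYP-D3(BJ)/def2-SVP, 17.6 kcal/mol, to B3LYP-D3(BJ)/def2-TZVP, 23.1 kcal/mol.

In its class the 296 steps computed alike have a median move of +3.5 kcal/mol; eight of ten moves range from +2.7 kcal/mol to +5.0 kcal/mol: this step lies over the upper end of that span.

For a next step computed alike expect the barrier at B3LYP-D3(BJ)/def2-TZVP within 1.5 kcal/mol of its barrier at B3LYP-D3(BJ)/def2-SVP plus the class's median: it held in eight of ten or more of these steps.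

Left as they are, this step's two barriers are 5.5 kcal/mol apart; after the median is added the sum, 21.1 kcal/mol, stands 2.0 kcal/mol away, outside the allowance.

This step is itself among the 296 steps counted.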